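Note to self, for rereading later. Drawn structures first: `[C@H]12CC[C@H]([C@@]([C@]2(CCCC1(C)C)C)(CC/C(=C/CO)CO)[OH:2])C.c1(N2CCCC2)cc[n+:1]([C:4](=O)C(C)C)cc1.[O-:9]C(=O)C>>C(/C(CC[C@]1([O:2][C:4](C(C)C)=O)[C@@]2([C@H](C(C)(CCC2)C)CC[C@H]1C)C)=C\CO)O.CC(=O)[OH:9].c1(N2CCCC2)cc[n:1]cc1`. The substrate is two fused six-membered rings with a tertiary hydroxyl group, O2-H2, on a ring carbon. That carbon also bears a side chain ending in an alkene with two primary hydroxyl groups, and both groups are unchanged on the right of the arrow. Its ring neighbours are a carbon with a methyl group and a ring-fusion carbon with a methyl group. The isobutyryl pyrrolidinopyridinium has C4, a carbonyl carbon, bonded to an isopropyl group and to the ring nitrogen N1, which carries the positive formal charge. A pyrrolidine ring is attached at the ring carbon opposite N1. The acetate carries its negative charge on O9. Across the arrow, O2-C4 and H2-O9 form, while C4-N1 and O2-H2 break. On the right stand the isobutyrate ester at O2, acetic acid with the former H2 on O9, and the neutral pyridine.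

The drawing shows an acyl transfer from an acyl pyridinium ion to an alcohol, with a carboxylate taking the proton.

The forecaster was shown the drawings, the changing bonds, the method and the questions, but no number. The forecaster pictured a tight ion pair in the reactants, and it reasoned that the step must pay for reorganising that compact arrangement. The forecaster judged the main cost to lie in bringing the fully substituted carbon at O2 up to a C4 bearing a branched group. It pictured a nearly tetrahedral C4 with N1 partly attached. The forecaster thought that the donor substituent on the ring would make C4 less electrophilic. Strong proton removal by acetate in the gas phase and very stable neutral products should hold the barrier down. H2 should lie close to O9 at the transition state, because acetate should be basic enough in the gas phase to take most of the proton. O2-C4 should be partly formed there and kept long by the same cost at C4.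

The neural network potential OrbMol v2 yielded the energies and structures. The potential was fitted to ωB97M-V/def2-TZVPD. A small network trained on similar steps at the potential's target DFT level corrected each electronic energy. For the energies, barriers are counted from the minimum at the start of the path, in gas-phase electronic energy; at the reactant end the molecules form a single complex.

Overall, the computation yields a reaction energy of -11.0 kcal/mol, between the minima at either end, with the products together as one complex. The step itself has an activation barrier of 28.2 kcal/mol. The blind forecast of 16.0 kcal/mol for the barrier turned out 12.2 kcal/mol too low. The start is one located arrangement of the partners, in one conformer, which need not be the lowest.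

Now the geometry. GFN2-xTB yielded the bond orders, of Wiberg's kind. The reactants carry C4-N1 measuring 1.45 Å in the path's first minimum, alongside O2-H2 measuring 0.99 Å at the path's start. The transition state shows C4-N1 of length 1.57 Å in the transition state and a bond order of 0.76 for C4-N1. The hydroxyl bond of the substrate there has O2-H2 measuring 1.54 Å in the transition state, with a bond order of 0.14 for O2-H2. Turning to the ester bond, the same structure has a bond order of 0.52 for O2-C4 and O2-C4 measuring 1.79 Å at the transition state. The forecast of 1.75 Å for O2-C4 turned out 0.04 Å too short. The product has an O2-C4 length of 1.33 Å at the end of the path, next to H2-O9 measuring 1.02 Å in the path's last minimum. Back at the saddle point, the bond from the proton to acetate shows a bond order of 0.68 for H2-O9 at the saddle and H2-O9 measuring 1.04 Å at the saddle. The forecast of 1.12 Å for H2-O9 ended up 0.08 Å too long. Zero-point energy is left out of the electronic energies, and a hydrogen moves in this step. The drawing leaves out a hydrogen bond from the former H2 to N1, present at the end. Not drawn is a hydrogen bond at all three points, from a hydroxyl hydrogen that stays on its atom to O9. At the end of this path the pyridine has left the carbon; a shallow tetrahedral adduct on the way is not ruled out at the reference level.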